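Both reactions start from the same aldehyde, `O=CCc1c(F)c(F)c(F)c(F)c1F`, and both join it to a chain of four carbons with two double bonds. The fluoro reaction as drawn is `F[C:8]([CH:7]=[CH2:4])=[CH2:9].Fc1c(F)c(F)c(C[CH:1]=[O:3])c(F)c1F>>Fc1c(F)c(F)c(C[C@H:1]2[CH2:4][CH:7]=[C:8](F)[CH2:9][O:3]2)c(F)c1F`. The methyl reaction runs over the same labelled atoms, with `C=CC(=C)C` taking the place of `C=CC(=C)F`.

In both, two bonds form, C4-C1 and C9-O3, and a ring of six atoms closes. C1-O3 drops to a single bond, as do C4-C7 and C8-C9, while C7-C8 rises to a double bond. The one thing that varies is the group on C8: fluoro in one member, methyl in the other. C8 ends up in the new ring and takes part in neither new bond, and its neighbour C9 is one end of C9-O3.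

What does this exchange do to the barrier? Does it leave a mark at C9-O3, the new bond beside the group, or at C4-C1, at the other end of the chain? What happens to the charge on C9?

For the energies, the level is ωB97M-V/def2-TZVP//B3LYP-D3(BJ)/def2-SVP in the gas phase, the energies are given in electronic energy and a barrier is counted from the separated molecules, unless something else is named. In the calculation, going from the methyl member to the fluoro member raises the barrier in electronic energy above the separated molecules at ωB97M-V/def2-TZVP//B3LYP-D3(BJ)/def2-SVP in the gas phase by 2.5 kcal/mol, from 27.8 kcal/mol to 30.3 kcal/mol.

Now the two transition states. In each, the reacting atoms form a ring of six atoms, with an exo shape. For what comes next, charges are IAO charges and bond orders are Wiberg bond orders in the IAO basis, at B3LYP-D3(BJ)/def2-SVP. The bond to ask about is C9-O3, beside the group, and then C4-C1, along with the charges on the atoms that carry them. On these points, the two members are about the same in the share of its change in bond order that C4-C1 has made, the share of its change in bond order that C9-O3 has made, the charge on C4, the charge on C1 and the charge on O3, all at the transition state.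

One atom remains, C9, bonded to the carbon that bears the group. There the calculation finds that the charge on C9 at the transition state of the methyl member, -0.13 e, is more positive than that at the transition state of the fluoro member, -0.17 e.

Where does each step end? The products are `F[C:8]1=[CH:7][CH2:4][C@H:1](Cc2c(F)c(F)c(F)c(F)c2F)[O:3][CH2:9]1` and `C[C:8]1=[CH:7][CH2:4][C@H:1](Cc2c(F)c(F)c(F)c(F)c2F)[O:3][CH2:9]1`, each with C7-C8 as the double bond of the new ring. For these two ends of the path, the reaction energy in electronic energy between the separate, relaxed molecules of the two sides at ωB97M-V/def2-TZVP//B3LYP-D3(BJ)/def2-SVP in the gas phase for the fluoro member, -27.0 kcal/mol, is higher than that for the methyl member, -29.8 kcal/mol.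

The two members also come with a second pair of barriers, to be set beside the pair above: the barrier in electronic energy above the separated molecules at B3LYP-D3(BJ)/def2-SVP in the gas phase for the fluoro member, 24.4 kcal/mol, is higher than that for the methyl member, 21.9 kcal/mol.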